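What has to happen between `C/[N:1]=[N:2]/[NH2:4]` and `CO[CH:6]=[CH2:3]` to reach `CO[C@@H:6](/[N+:2](=[N:1]\C)[NH-:4])[CH3:3]`? Two bonds are made: C6-N2 forms, and C3-H4 forms. One bond goes: N4-H4 breaks. Read off the drawn structures, C6-C3 drops to a single bond. In the product N2 is drawn with a positive formal charge and N4 with a negative one, and C6 holds the methoxy group, the methyl group made from C3, and N2.

What does the saddle point look like? The reacting atoms N2, N4, H4, C3 and C6 form a ring of five atoms there. The saddle point and the minima on both sides were optimised at B3LYP-D3(BJ)/def2-SVP in the gas phase; each other level named below is a single point on those geometries.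

A sceptic then asks: how high is the barrier, and how does the number depend on the level that is named with it? A convention is needed beforehand: energies are given in electronic energy at B3LYP-D3(BJ)/def2-SVP in the gas phase, unless something else is named, and a barrier is counted from the separated molecules.

What belongs to the dispersion term alone? The calculation gives a plain answer: at B3LYP-D3(BJ)/def2-SVP, in electronic energy, the D3(BJ) dispersion term lowers the barrier, counted from the separated molecules, by 5.7 kcal/mol.

What does a change of level do, the geometries staying as they are? For one of the two levels with the other basis set, set against B3LYP-D3(BJ)/def2-SVP, M06-2X/def2-TZVP//B3LYP-D3(BJ)/def2-SVP raises the barrier, counted from the separated molecules, by 10.4 kcal/mol, both in electronic energy in the gas phase. For the second of them, set against B3LYP-D3(BJ)/def2-SVP, ωB97M-V/def2-TZVP//B3LYP-D3(BJ)/def2-SVP raises the barrier, counted from the separated molecules, by 10.7 kcal/mol, both in electronic energy in the gas phase.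

Which barriers stand behind these shifts? With the starting level put in front and the others in the order just taken, the calculation gives that the barrier in electronic energy above the separated molecules in the gas phase, always with the saddle point and the minima on both sides as optimised at B3LYP-D3(BJ)/def2-SVP, comes to 27.1 kcal/mol at B3LYP-D3(BJ)/def2-SVP, 32.8 kcal/mol at B3LYP/def2-SVP, 37.5 kcal/mol at M06-2X/def2-TZVP and 37.8 kcal/mol at ωB97M-V/def2-TZVP.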